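Which bonds have to be made and broken, label by label, in `[H]/[N:9]=[C:5](/C=C)[CH:7](O)[CH2:8][NH2:1]>>C=C/[C:5]([NH2:9])=[CH:7]\O.[NH:1]=[CH2:8]`? In this step a hydrogen-nitrogen bond forms, a carbon-carbon bond breaks, a hydrogen-nitrogen bond breaks, a carbon-carbon single bond becomes a double bond, a carbon-nitrogen single bond becomes a double bond and a carbon-nitrogen double bond becomes a single bond; the steps of its class, steps that start from one molecule, taken from a public data set and computed anew, all share this pattern of bonds between the same elements. For the class it counts which bonds change and which of them share an atom, nothing else in the molecule; no member has more than 10 non-hydrogen atoms.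

Take the labels one at a time. N9-H1 forms and N1-H1 breaks, which hands H1 from one nitrogen to the other. C7-C8 breaks, and that splits the one molecule into two. C8-N1 rises to a double bond, C7-C5 rises to a double bond, and C5-N9 drops to a single bond.

What sits at these atoms in the reactant? It is an open chain with no ring in it. C5 is an imine carbon: it bears a vinyl group and is doubly bonded to N9, which carries one hydrogen. C7 bears a hydroxyl group and one hydrogen. C8 is a methylene carbon, and N1 at the end of the chain is a primary amine nitrogen with two hydrogens, one of them H1.

What shape do the reacting atoms take at the saddle point? H1, N1, C8, C7, C5 and N9 form a ring of six atoms.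

And what comes out? You get two molecules: methanimine, and an enol whose C5 bears an amino group and the vinyl group, with the hydroxyl group on C7.

The geometries come from B3LYP-D3(BJ)/def2-SVP; the barriers, electronic energies in the gas phase, count from the minimum at the reactant end of the path. From B3LYP-D3(BJ)/def2-SVP to ωB97M-V/def2-TZVP this step's barrier goes from 39.4 kcal/mol to 49.3 kcal/mol: by +9.9 kcal/mol. Its class, 46 steps computed alike, has a median of +7.7 kcal/mol for that change, with eight of ten from +5.1 kcal/mol to +9.6 kcal/mol: this step lies over the upper end of that span. Take the barrier at B3LYP-D3(BJ)/def2-SVP of a next step computed alike and add the median of its class; the barrier at ωB97M-V/def2-TZVP should lie within 2.6 kcal/mol of that: in the class itself that held for eight of ten or more of the steps. For this step the sum of 39.4 kcal/mol and the median is 47.1 kcal/mol; the barrier at ωB97M-V/def2-TZVP is 49.3 kcal/mol, 2.2 kcal/mol away, within the allowance; without the median the distance is 9.9 kcal/mol; the allowance is the longer of the span's two sides from the median, so a step beyond the end nearer the median can still lie within the allowance. This step belongs to the 46 steps counted.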